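All four paths share their starting structures, `CO[c:5]1o[cH:4][cH:6][cH:1]1` and `N#C/[CH:7]=[CH:3]/Cl`. In the furan, C5 carries the methoxy group and C4 is the other carbon next to the ring oxygen; in the alkene, C7 carries the cyano group and C3 the chlorine. Each path joins the two alkene carbons to C5 and C4, and the reacting atoms form a ring of six atoms. In every case C1-C6 rises to a double bond, while C5-C1, C6-C4 and C7-C3 drop to single bonds.

The paths part over which end goes where. On the two ortho paths C5-C7 and C4-C3 form; on the two meta paths C5-C3 and C4-C7 form. Each pairing then goes by two names, endo and exo, with the same new bonds and a different product. The endo ortho path ends in `CO[C@]12C=C[C@H](O1)[C@H](Cl)[C@H]2C#N` and the exo ortho path in `CO[C@@]12C=C[C@@H](O1)[C@H](Cl)[C@H]2C#N`; the endo meta path ends in `CO[C@]12C=C[C@H](O1)[C@@H](C#N)[C@@H]2Cl` and the exo meta path in `CO[C@@]12C=C[C@@H](O1)[C@@H](C#N)[C@@H]2Cl`. How far has each new bond come at its transition state? How high is each barrier? And do the two new bonds of a path keep pace?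

The ortho pairing joins the methoxy carbon C5 to the cyano carbon C7, and C4 to the chlorine carbon C3. Which of the two new bonds has come further? The bond orders are of Wiberg's kind, in the IAO basis, at B3LYP-D3(BJ)/def2-SVP. On the endo form, C5-C7 has covered 23% of the way to its product bond order at the transition state of the endo ortho path, and C4-C3 has covered 58% of the way to its product bond order. Taking both bonds at once, on average the two forming bonds stand at 41% of their change in bond order. Turning to the exo form, C5-C7 has covered 15% of the way to its product bond order at the transition state of the exo ortho path, and C4-C3 has covered 59% of the way to its product bond order. For the pair, on average the two forming bonds stand at 37% of their change in bond order.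

The meta pairing brings the methoxy carbon C5 to the chlorine carbon C3, and C4 to the cyano carbon C7. On the endo form, C5-C3 has covered 44% of the way to its product bond order at the transition state of the endo meta path, and C4-C7 has covered 47% of the way to its product bond order. For the pair, on average the two forming bonds stand at 45% of their change in bond order. On the exo form, C5-C3 has covered 47% of the way to its product bond order at the transition state of the exo meta path, and C4-C7 has covered 43% of the way to its product bond order. Its pair gives this: on average the two forming bonds stand at 45% of their change in bond order.

How high are the four barriers? What follows is electronic energy at ωB97M-V/def2-TZVP on geometries from B3LYP-D3(BJ)/def2-SVP in the gas phase wherever nothing else is named, with each barrier counted from the separated molecules. The four paths come out, in rising order of the barrier in electronic energy above the separated molecules at ωB97M-V/def2-TZVP//B3LYP-D3(BJ)/def2-SVP in the gas phase: the exo ortho path, 15.0 kcal/mol; the endo ortho path, 16.4 kcal/mol; the exo meta path, 19.1 kcal/mol, and the endo meta path, 20.1 kcal/mol, about the same. Within the ortho pairing, the barrier in electronic energy above the separated molecules at ωB97M-V/def2-TZVP//B3LYP-D3(BJ)/def2-SVP in the gas phase of the exo ortho path lies 1.4 kcal/mol below that of the endo ortho path. The exo ortho path is favoured over the endo ortho path, of the paths computed. Against the meta pairing, the barrier in electronic energy above the separated molecules at ωB97M-V/def2-TZVP//B3LYP-D3(BJ)/def2-SVP in the gas phase of the exo ortho path lies 4.1 kcal/mol below that of the exo meta path. The barrier in electronic energy above the separated molecules at ωB97M-V/def2-TZVP//B3LYP-D3(BJ)/def2-SVP in the gas phase of the exo ortho path lies 5.1 kcal/mol below that of the endo meta path.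

Do the two new bonds of a path keep pace? The synchronicity comes out, in rising order of the synchronicity at the transition state: the exo ortho path, 0.40; the endo ortho path, 0.58; the exo meta path, 0.95, and the endo meta path, 0.97, about the same. Bond by bond, at the transition state of the endo ortho path, C4-C3 is further along than C5-C7, and at the transition state of the exo ortho path, C4-C3 is further along than C5-C7. In the meta pairing, C4-C7 and C5-C3 are about equally far along at the transition state of the endo meta path.

Where along its path does each transition state stand? The transition state of the endo ortho path is central, whereas the transition state of the exo ortho path is early. In the meta pairing, the transition state of the endo meta path is central, and the transition state of the exo meta path is central.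

What lies beyond the transition states? The endo ortho product comes with a reaction energy of -18.3 kcal/mol in electronic energy between the separate, relaxed molecules of the two sides at ωB97M-V/def2-TZVP//B3LYP-D3(BJ)/def2-SVP in the gas phase on the endo ortho path. The exo ortho product comes with a reaction energy of -17.4 kcal/mol in electronic energy between the separate, relaxed molecules of the two sides at ωB97M-V/def2-TZVP//B3LYP-D3(BJ)/def2-SVP in the gas phase on the exo ortho path. The endo meta product comes with a reaction energy of -16.7 kcal/mol in electronic energy between the separate, relaxed molecules of the two sides at ωB97M-V/def2-TZVP//B3LYP-D3(BJ)/def2-SVP in the gas phase on the endo meta path. The exo meta product comes with a reaction energy of -17.7 kcal/mol in electronic energy between the separate, relaxed molecules of the two sides at ωB97M-V/def2-TZVP//B3LYP-D3(BJ)/def2-SVP in the gas phase on the exo meta path.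

One more set of barriers remains for the reader to lay beside the four above. The endo ortho path has a barrier of 12.3 kcal/mol in electronic energy above the separated molecules at B3LYP-D3(BJ)/def2-SVP in the gas phase on the endo ortho path. The exo ortho path has a barrier of 9.5 kcal/mol in electronic energy above the separated molecules at B3LYP-D3(BJ)/def2-SVP in the gas phase on the exo ortho path. The endo meta path has a barrier of 16.4 kcal/mol in electronic energy above the separated molecules at B3LYP-D3(BJ)/def2-SVP in the gas phase on the endo meta path. The exo meta path has a barrier of 15.8 kcal/mol in electronic energy above the separated molecules at B3LYP-D3(BJ)/def2-SVP in the gas phase on the exo meta path.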